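`CC(C)[N+:4]([BH3-:1])=[C:2](C)C>>CC(C)[N:4]([BH2:1])[CH:2](C)C`

`CC(C)(C)[N+:4]([BH3-:1])=[C:2](C)C>>CC(C)(C)[N:4]([BH2:1])[CH:2](C)C`

As drawn, from left to right, either reaction is a hydride shift from boron to carbon in the Lewis adduct of a borane and an imine.

The single change between the two structures is the group on N4: an isopropyl group in the isopropyl member, a tert-butyl group in the tert-butyl member. Everything else in the two reactants is drawn alike. Each reactant has a double bond between N4 and C2, with two methyl groups on C2, and a boron, B1, bonded to N4 and holding three hydrogens, one of them H1. The formal charges are plus on N4 and minus on B1. In both reactions H1-C2 forms, B1-H1 breaks, and C2-N4 drops to a single bond. The varied group sits on N4, which is bonded to both B1 and C2, the atoms that lose and gain a bond to H1; N4 itself keeps its three neighbours. Each product has a neutral N4 carrying B1, now with two hydrogens, the varied group, and an isopropyl group built from C2, which holds the former H1.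

Two barriers that lie 1.0 kcal/mol or less apart count as too close to call; the zero of both barriers is the reactant at its lowest located minimum; electronic energy and the gas phase apply to every barrier here; the energies at both levels rest on the geometries optimised at B3LYP-D3(BJ)/def2-SVP. The isopropyl member's barrier stands at 27.0 kcal/mol and the tert-butyl member's at 21.2 kcal/mol at B3LYP-D3(BJ)/def2-SVP; between the two lies a gap of 5.8 kcal/mol, the tert-butyl member being the lower. At ωB97M-V/def2-TZVP, the isopropyl member has a barrier of 24.8 kcal/mol and the tert-butyl member one of 20.3 kcal/mol; the gap is 4.5 kcal/mol, and the lower barrier is the tert-butyl member's. The barriers move by -2.2 kcal/mol for the isopropyl member and by -0.9 kcal/mol for the tert-butyl member between B3LYP-D3(BJ)/def2-SVP and ωB97M-V/def2-TZVP; taken as the tert-butyl member's barrier less the isopropyl member's, the gap is -5.8 kcal/mol at B3LYP-D3(BJ)/def2-SVP and -4.5 kcal/mol at ωB97M-V/def2-TZVP, a move of 1.3 kcal/mol. Over 130 counted pairs, made of 95 reactions of this class, a barrier's move has a median size of 0.7 kcal/mol, a gap's move one of 0.8 kcal/mol, and eight of ten gaps move by no more than 1.5 kcal/mol; where the gap is called at B3LYP-D3(BJ)/def2-SVP, in 83 pairs, the order holds at ωB97M-V/def2-TZVP in 69, turns in none and is too close to call in 14; this pair is one of those counted. For a further pair of this class, what the gap is at B3LYP-D3(BJ)/def2-SVP serves as the estimate at ωB97M-V/def2-TZVP, and eight of ten stay within 1.5 kcal/mol of that; a barrier by itself moves by 0.7 kcal/mol in the median, no further than a gap (0.8 kcal/mol); how true either level is lies outside these numbers. Here the gap moves by 1.3 kcal/mol, which is within the allowance of 1.5 kcal/mol; and the order stands: the lower barrier is the tert-butyl member's at B3LYP-D3(BJ)/def2-SVP and at ωB97M-V/def2-TZVP.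

How often such an estimate holds was counted on some computed cases of the class; for further cases it may hold less often.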